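What can be read off the drawing before any number is asked for? The reactant `C[NH:1]C[C:8](=O)[O:6][CH3:3]` carries a secondary amine, N1, which bears a methyl group and a hydrogen. N1 is joined through a methylene carbon to the carbonyl carbon C8. C8 carries the ester oxygen O6, and O6 holds the methyl carbon C3. In the product `C[NH+:1](C[C+:8]([O-])[O-:6])[CH3:3]` that methyl group sits on nitrogen. N1-C3 forms and O6-C3 breaks. N1 ends with a formal positive charge, and O6 with a formal negative one. Counting round from N1 through the methylene carbon, C8, O6 and C3 gives a ring of five atoms at the transition state.

What would one expect from this alone? The forecaster reasoned that this is a displacement at a saturated carbon, with nitrogen entering opposite the departing oxygen. It reasoned that such a displacement would want N1, C3 and O6 close to a line, and that the ring of five would force a bent arrangement that should add to the cost. The forecaster argued that the charge-separated product should lie high without any medium around it, so the transition state was expected to be late. The forecaster reasoned that a single displacement would have no intermediate, so the two bonds at C3 were expected to change together and the path to run in one stage. From the cost of the displacement, the bent ring and the charge separation the forecaster expected a high barrier.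

Two conventions have to be known before the path can be followed. On energies, barriers are counted from the minimum at the reactant end of the path; unless something else is named they are given in electronic energy, in the gas phase, at B3LYP-D3(BJ)/def2-SVP. On the bonds, by bond order is meant the Wiberg bond order in the IAO basis.

Where do the methyl carbon and its two partners stand on the way up? The calculation gives a point on the reactant side: 26% into the stretch of the path in which the bonds change, the electronic energy at B3LYP-D3(BJ)/def2-SVP in the gas phase stands at 46.5 kcal/mol above the minimum at the reactant end of the path; N1-C3 is 2.30 Å long (bond order 0.16), O6-C3 is 1.87 Å long (0.71).

Where does the top lie? The calculation places it plainly: the transition state comes at 49% of the stretch of the path in which the bonds change. On that question, the blind forecast that the transition state would be late does not hold: judged by how far the bond changes have come, the transition state is central.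

How high is the top? The calculation gives a barrier of 55.3 kcal/mol in electronic energy above the minimum at the reactant end of the path at B3LYP-D3(BJ)/def2-SVP in the gas phase. A second functional on the same geometry gives a barrier of 58.8 kcal/mol in electronic energy above the minimum at the reactant end of the path at ωB97M-V/def2-TZVP//B3LYP-D3(BJ)/def2-SVP in the gas phase. On the height, the blind forecast of 46.0 kcal/mol for the barrier in electronic energy above the minimum at the reactant end of the path at B3LYP-D3(BJ)/def2-SVP in the gas phase came out 9.3 kcal/mol too low.

What remains to look at is the product side, where the methyl carbon should be checked against both nitrogen and oxygen once again. The calculation gives this point near the end of the stretch: 97% into the stretch of the path in which the bonds change, the electronic energy at B3LYP-D3(BJ)/def2-SVP in the gas phase stands at 28.5 kcal/mol above the minimum at the reactant end of the path; N1-C3 is 1.67 Å long (bond order 0.87), O6-C3 is 2.33 Å long (0.06).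

Does the path show any pause on the way? On its shape, the blind forecast that the path would run in one stage holds: along the path the bonds change in one stage.

And which of the two bonds at C3 goes when? The calculation offers a marker for each bond: O6-C3 is half changed at 47% of the stretch of the path in which the bonds change, and N1-C3 is half changed at 55% of that stretch. On the sequence, the blind forecast that the two bonds would change together along the path has the numbers leaning against it: they put O6-C3 ahead, though not by enough on every measure for a firm call.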